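`Br[c:4]1o[cH:1][cH:9][cH:6]1.COC(=O)C[CH:5]=[O:8]`

The ring in which the bonds change has six atoms, C1, C9, C6, C4, O8 and C5, and it belongs to the step `Br[c:4]1o[cH:1][cH:9][cH:6]1.COC(=O)C[CH:5]=[O:8]>>COC(=O)C[C@@H:5]1[C@@H:1]2O[C@@:4](Br)([CH:6]=[CH:9]2)[O:8]1`. The step drawn here, read from left to right, is a hetero-Diels-Alder reaction of a diene with a heterodienophile. The diene is `Br[c:4]1[cH:6][cH:9][cH:1]o1`, a five-membered ring with bromine on C4, whose ring oxygen joins C4 to C1. The heterodienophile is `COC(=O)C[CH:5]=[O:8]`, whose aldehyde group supplies C5 and O8 and whose chain ends in the ester group. Reading across the arrow, two bonds form, C1-C5 and C4-O8. C5-O8 drops to a single bond, C9-C6 rises to a double bond, and C1-C9 and C6-C4 drop to single bonds. The bromine stays on C4, which now carries two oxygens.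

How high is the saddle point between these two ends? And how far does that one number move when the kind of energy or the standard state is changed? Both questions concern a single exo transition state.

For a start, the level is ωB97M-V/def2-TZVP//B3LYP-D3(BJ)/def2-SVP in the gas phase, the energies are given in electronic energy and a barrier is counted from the separated molecules, unless something else is named. The calculation finds for the exo transition state a barrier that comes to 23.2 kcal/mol in electronic energy above the separated molecules at ωB97M-V/def2-TZVP//B3LYP-D3(BJ)/def2-SVP in the gas phase.

That figure holds no vibrations yet. Going from electronic energy to electronic energy with zero-point energy at B3LYP-D3(BJ)/def2-SVP in the gas phase raises the barrier, counted from the separated molecules, by 1.9 kcal/mol. The step then has a barrier that comes to 25.1 kcal/mol in electronic energy with zero-point energy above the separated molecules at ωB97M-V/def2-TZVP//B3LYP-D3(BJ)/def2-SVP in the gas phase.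

Thermal terms are next, beginning with enthalpy. Going from electronic energy to enthalpy at B3LYP-D3(BJ)/def2-SVP in the gas phase moves the barrier, counted from the separated molecules, by 0.9 kcal/mol: the two values count as about the same. In enthalpy, the computed step shows a barrier that comes to 24.1 kcal/mol in enthalpy above the separated molecules at ωB97M-V/def2-TZVP//B3LYP-D3(BJ)/def2-SVP in the gas phase.

What happens once free energy is taken? Going from electronic energy to free energy (harmonic, 1 atm) at B3LYP-D3(BJ)/def2-SVP in the gas phase raises the barrier, counted from the separated molecules, by 16.4 kcal/mol. The saddle point now carries a barrier that comes to 39.6 kcal/mol in free energy (harmonic, 1 atm) above the separated molecules at ωB97M-V/def2-TZVP//B3LYP-D3(BJ)/def2-SVP in the gas phase.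

The treatment of low modes after Grimme gives each vibration an entropy between that of a harmonic oscillator and that of a free rotor, the closer to the rotor the softer the vibration, while zero-point energy and enthalpy stay harmonic. Going from electronic energy to free energy (low modes after Grimme, 1 atm) at B3LYP-D3(BJ)/def2-SVP in the gas phase raises the barrier, counted from the separated molecules, by 16.7 kcal/mol. The corresponding figure is a barrier that comes to 39.9 kcal/mol in free energy (low modes after Grimme, 1 atm) above the separated molecules at ωB97M-V/def2-TZVP//B3LYP-D3(BJ)/def2-SVP in the gas phase.

One setting remains, the standard state, and both treatments of the vibrations can be read at it. Going from electronic energy to free energy (harmonic, 1 M) at B3LYP-D3(BJ)/def2-SVP in the gas phase raises the barrier, counted from the separated molecules, by 14.5 kcal/mol. This treatment gives the step a barrier that comes to 37.7 kcal/mol in free energy (harmonic, 1 M) above the separated molecules at ωB97M-V/def2-TZVP//B3LYP-D3(BJ)/def2-SVP in the gas phase. Going from electronic energy to free energy (low modes after Grimme, 1 M) at B3LYP-D3(BJ)/def2-SVP in the gas phase raises the barrier, counted from the separated molecules, by 14.8 kcal/mol. For this final combination, the saddle point has a barrier that comes to 38.0 kcal/mol in free energy (low modes after Grimme, 1 M) above the separated molecules at ωB97M-V/def2-TZVP//B3LYP-D3(BJ)/def2-SVP in the gas phase.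

Where does the step lead? The path ends at `COC(=O)C[C@H:5]1[O:8][C@:4]2(Br)[CH:6]=[CH:9][C@H:1]1O2`, in which O8 is bonded to both C5 and C4, and C1 to C5. The step has a reaction energy that comes to 2.0 kcal/mol in electronic energy between the minima at the two ends of the path at ωB97M-V/def2-TZVP//B3LYP-D3(BJ)/def2-SVP in the gas phase. The path has a reaction energy that comes to 8.8 kcal/mol in electronic energy between the minima at the two ends of the path at B3LYP-D3(BJ)/def2-SVP in the gas phase.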